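`C[C:1](N)=[CH2:11].C[O:6][CH3:8]>>C[O:6][C:1](C)(N)[CH2:11][CH3:8]` is the first reaction and `C[CH:4]=O.C[C@H:2]1O[CH2:5]1>>C[C:4](=O)[C@@H:2](C)O[CH3:5]` is the second reaction. Which barrier stands higher, that of dimethyl ether adding across the double bond of an aminopropene, or that of acetaldehyde adding across the carbon-carbon bond of methyloxirane, and does the gap between them stay the same from electronic energy to free energy?

A sceptic starts with what can be checked by eye, and the drawings can be checked atom by atom. The first reaction starts from a propene whose middle carbon, C1, bears an amino group and a methyl group. The other end of its double bond is C11, a methylene end. Its partner is dimethyl ether: an oxygen, O6, between two methyl groups. One of those methyl carbons carries the label C8, and the other carries none. That unlabelled methyl group stays on O6 from start to finish.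

Now count what changes, one bond at a time. C8-O6 breaks. O6-C1 forms. C8-C11 forms. C1-C11 drops to a single bond. That list can be tested against the product. Walk outward from O6: it holds its unlabelled methyl group and C1, and the two make up a methoxy group on C1. C1 now bears four different groups: the methoxy group, the amino group, the methyl group it began with, and an ethyl group. That ethyl group is C11 with C8 at its end. The ether has been split across the double bond, its methyl carbon going to one alkene carbon and its methoxy part to the other. The amino group keeps its place on C1 throughout. At the transition state, C1, C11, C8 and O6 form a ring of four atoms.

The second reaction gets the same audit. Acetaldehyde is a methyl group on a carbonyl carbon, C4, and that carbon also holds the aldehyde hydrogen, H4. Methyloxirane is a ring of three atoms: two carbons and one oxygen. The ring carbon C2 bears a methyl group and a hydrogen, and the ring carbon C5 is a methylene group.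

Again the list is short. C4-H4 breaks. C2-C5 breaks. C5-H4 forms. C2-C4 forms. Note which ring bond is named: the carbon-carbon one. The oxygen keeps its bonds to C2 and C5, and the ring opens at the opposite side. Test that against the product too. C5 has gained H4 and is now the methyl carbon of a methoxy group. C2 holds that methoxy group, its methyl group, its hydrogen and the acetyl group built on C4. The aldehyde has become a ketone, the ring is gone, and an ether oxygen stands between C2 and C5. C2 is drawn with a defined configuration on both sides. At the transition state, C2, C4, H4 and C5 form a ring of four atoms.

Now lay the two audits next to each other. Two bonds form in each reaction. In each product a methoxy group stands on a carbon that also carries a methyl group, and each product is an open chain. The differences are just as plain to read. The first reaction uses up a double bond between carbons and breaks one carbon-oxygen bond, and nitrogen appears on its drawing. The second reaction uses up a ring of three atoms and breaks two bonds, and its carbonyl group stays a carbonyl group from start to finish.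

Set next to each other and read for the bonds to hydrogen, in the second reaction a hydrogen is among the atoms whose bonds form or break, in the first reaction none is; both start from two molecules and end as one; the two are paired because their electronic barriers lie within 5.0 kcal/mol, their heavy atoms within three, they share no molecule and are not of one class. Each barrier is counted from the separated molecules; all stand at ωB97M-V/def2-TZVP on geometries from B3LYP-D3(BJ)/def2-SVP in the gas phase. A frequency calculation at B3LYP-D3(BJ)/def2-SVP gives the zero-point and thermal terms; the temperature is 298.15 K. The barrier of the first reaction, kind by kind, in kcal/mol: 82.9 (electronic energy), 81.4 (with zero-point energy), 81.5 (enthalpy), 91.2 (free energy, harmonic, 1 atm), 90.2 (free energy, low modes after Grimme, 1 M). For the second reaction, in kcal/mol: 86.4 in electronic energy, 85.8 with zero-point energy, 85.2 as an enthalpy, 97.6 as a free energy (harmonic, 1 atm), 96.0 as a free energy (low modes after Grimme, 1 M). From 1 atm to 1 M both free-energy barriers fall by 1.9 kcal/mol at 298.15 K (RT ln 24.46): in each reaction two molecules become one saddle point. What is left of the last step once the standard state is set aside, about +0.9 in the first reaction and about +0.2 kcal/mol in the second, is the low modes' treatment after Grimme. The second reaction's barrier is the higher in both: by 3.5 kcal/mol in electronic energy and by 5.8 kcal/mol in free energy (low modes after Grimme, 1 M), a gap wider by 2.3 kcal/mol. Zero-point energy changes the first reaction's barrier less the second's by -0.9, the step to enthalpy by +0.7, the step to free energy by -2.7 and the last step by +0.6 kcal/mol; a plus raises the first reaction's barrier against the second's. Of the four steps the step to free energy moves the gap most; among pairs of this kind (a hydrogen at the changing bonds in one reaction alone; both from two molecules to one) chosen as this one is, computed alike, in which one step leads at all, it is that step in 42 of every 100; the parts of the step to free energy and of the step to enthalpy have opposite signs. Going from enthalpy to free energy (harmonic, 1 atm) moves the second reaction's barrier by +12.4 and the first reaction's by +9.7 kcal/mol: the second reaction's step is the higher by 2.7 kcal/mol. The first reaction's step from enthalpy to free energy (harmonic, 1 atm), +9.7 kcal/mol, by its parts: +10.6 from translation, +5.0 from rotation, -5.9 kcal/mol from vibrations. Of the second reaction's step of +12.4 kcal/mol from enthalpy to free energy (harmonic, 1 atm), translation gives +10.6, rotation +5.2, the vibrations -3.4 kcal/mol. The gap between the two steps comes from the vibrations: 2.5 kcal/mol; in the motion of whole molecules (translation and rotation) the two steps differ by no more than 0.5 kcal/mol; the larger of the two differences comes from the vibrations in 17 of 100 pairs of this kind in which this step leads. In 67 of 100 pairs of this kind the zero-point step is the lower where a hydrogen is among the atoms whose bonds form or break; in this pair it is the other way round; here every pair of the kind is counted, whichever step leads, and only the two zero-point steps are compared.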